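In `C[Si](C)(C)C[N+:1](=[CH2:2])[CH-:8]/[CH:6]=[CH:3]\[CH3:9]>>C[Si](C)(C)C[N:1]([CH3:2])/[CH:8]=[CH:6]\[CH:3]=[CH2:9]`, the bond H9-C2 has to be made and the bond H9-C9 has to be broken. The step drawn here, read from left to right, is a [1,6] shift of hydrogen from a methyl group, cis to the dipole on the far carbon of the vinyl group, to the methylene end of a vinyl azomethine ylide, giving an N-methyl-1-aminodiene. The reactant carries formal charges of opposite sign on two neighbouring atoms: N1 is positive and C8 is negative. N1 is double-bonded to the methylene carbon C2, single-bonded to C8, and bears a trimethylsilylmethyl group. C8 holds one hydrogen and is joined to C6. C6 and C3 share the drawn double bond, each with one hydrogen, and C8 and C9 stand cis across it. C9 is a methyl carbon on C3, and H9 is one of its three hydrogens. The chain C2, N1, C8, C6, C3, C9 has six heavy atoms, with C2 at one end and C9 at the other. In the product, C2 is a methyl carbon bearing the former H9, and N1 has three single bonds and no formal charge. N1-C2 drops to a single bond. C6-C8 rises to a double bond. C3-C6 drops to a single bond. C9-C3 rises to a double bond, and C9 is now a terminal methylene carbon. B3LYP-D3(BJ)/def2-SVP, gas phase, for energies, geometries and harmonic frequencies alike; in this class one molecule passes through the saddle point, and both barriers count from the reactant at its lowest located minimum. The energy that vibrations keep at absolute zero, the zero-point energy, differs between starting point and saddle point: that difference is added to the electronic barrier. With zero-point energy the barrier of this step reads 4.8 kcal/mol, in electronic energy 6.3 kcal/mol: they differ by the correction, -1.5 kcal/mol. 127 steps counted for the class: a median correction of -1.6 kcal/mol, four in five between -2.1 kcal/mol and -1.2 kcal/mol; this step's correction lies inside that range. With only the electronic barrier of a further step in hand: take off 1.6 kcal/mol, keep 0.5 kcal/mol as margin; at least four of five counted steps lay inside. The rule's answer for this step is 4.7 kcal/mol, the calculated barrier 4.8 kcal/mol; they part by 0.1 kcal/mol: inside the margin.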